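Look with me at the groups around the reacting atoms in `CC(C)(c1c(F)c(F)c(F)c(F)c1F)[CH:3]=[O+:6][BH3-:4]`. What sits on C3? One hydrogen of its own, a double bond to O6, and a carbon that bears two methyl groups and a benzene ring with fluorine on all five free positions. What sits on O6? Besides C3 it holds B4, and it carries a formal positive charge. B4 has three hydrogens, H4 among them, and carries a formal negative charge. Now set the other side beside it: `CC(C)(c1c(F)c(F)c(F)c(F)c1F)[CH2:3][O:6][BH2:4]`.

The step drawn here, read from left to right, is a hydride shift from boron to carbon in the Lewis adduct of a borane and a carbonyl compound.

Which bonds must change to take you from left to right? You take H4 off boron: B4-H4 breaks. H4 passes to C3, and H4-C3 forms. C3-O6 drops to a single bond. What do you find at each reacting atom on the right? C3 holds two hydrogens, the former H4 and the one it had, along with O6 and the carbon bearing the methyl groups and the ring. B4 has two hydrogens and O6. O6 has single bonds to C3 and B4, and you find no formal charge on O6 or B4.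

Every barrier here is an electronic energy at B3LYP-D3(BJ)/def2-SVP; no structure was relaxed in a solvent model: each such model acts on the gas-phase geometries as they are; a barrier is counted from the reactant at its lowest located minimum.

For this step a barrier of 16.2 kcal/mol in the gas phase stands beside one of 20.2 kcal/mol in a conductor-like polarizable continuum model of acetonitrile: the change of medium shifts the barrier by +4.0 kcal/mol.

In the class as counted, 257 steps, the same change of medium shifts the barrier by +2.8 kcal/mol in the median, and by +2.0 kcal/mol to +3.4 kcal/mol in eight of ten; this step is one of the counted; it lies above that span.

Where a further step of this class comes in, its barrier in the gas phase plus 2.8 kcal/mol stands for the one in the conductor-like model of acetonitrile; the margin on that is 0.8 kcal/mol, the farthest that the span runs from its median; such a margin leaves the continuum model's own error aside.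

For the step at hand, 16.2 kcal/mol plus 2.8 kcal/mol gives 19.0 kcal/mol; in the conductor-like model of acetonitrile the calculation finds 20.2 kcal/mol, and that leaves 1.2 kcal/mol, outside the margin; with nothing added the gap would be 4.0 kcal/mol.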